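`CCC(CC)[S@@H+:2][SiH2-:1]`

Student: In this adduct of sulfur and silicon, which bonds change, how high is the barrier, and where does the transition state lie?

Tutor: We can take that step by step, and the drawing comes first. S2 is the centre to look at: it carries a carbon bearing two ethyl groups, it carries H2, and it is bonded to Si1. Si1 has two hydrogens of its own besides its bond to S2. The drawing puts a formal positive charge on S2 and a formal negative charge on Si1.

Here is the step as drawn: `CCC(CC)[S@@H+:2][SiH2-:1]>>CCC(CC)[S:2][SiH3:1]`. As drawn, from left to right, this step is a shift of a hydrogen from sulfur to silicon in the Lewis adduct of a silylene with a single thiol molecule, the second half of the insertion into the S-H bond, computed in the gas phase.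

Now compare the two sides, atom by atom. On the left H2 is bonded to S2, and on the right it is bonded to Si1. Si1-H2 forms and S2-H2 breaks. On the right, silicon carries three hydrogens and sulfur carries none, while S2 remains bonded to Si1 and to the carbon with the two ethyl groups. Both formal charges are gone on the right, so the molecule drawn there is neutral.

That is what the drawing can tell you. It says nothing about energy, and it cannot place anything along the path, so those questions go to the calculation. Three things remain open for us: where the atoms stand on the climb, how high the barrier is, and where the transition state lies.

From here on we need numbers, so two conventions come next. What follows is electronic energy at B3LYP-D3(BJ)/def2-SVP in the gas phase, with each barrier counted from the minimum at the reactant end of the path, wherever nothing else is named. By bond order is meant the Wiberg bond order in the IAO basis, by charge the IAO charge.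

Keep your eye on H2 and its two bonds, Si1-H2 and S2-H2: 28% of the way along the stretch of the path in which the bonds change, the electronic energy at B3LYP-D3(BJ)/def2-SVP in the gas phase lies 11.5 kcal/mol above the minimum at the reactant end of the path; Si1-H2 measures 1.97 Å (bond order 0.18), S2-H2 measures 1.40 Å (0.79).

Now, as you asked, how high is the barrier? The climb comes out as a 14.5 kcal/mol barrier at B3LYP-D3(BJ)/def2-SVP in the gas phase, in electronic energy, above the minimum at the reactant end of the path. Beside it stands an 18.2 kcal/mol barrier at ωB97M-V/def2-TZVP//B3LYP-D3(BJ)/def2-SVP in the gas phase, in electronic energy, above the minimum at the reactant end of the path.

Along the path the bonds change in one stage.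

And where does the transition state lie? 61% of the stretch of the path in which the bonds change lies before the transition state. At the transition state the two forming and breaking bonds stand, on average, at 57% of their change in bond order; under 40% counts as early and over 60% as late, so it is central; the per cent of the stretch measures something else, the place on the way. Back to Si1-H2 and S2-H2 at that place: 61% of the way along the stretch of the path in which the bonds change, the electronic energy at B3LYP-D3(BJ)/def2-SVP in the gas phase lies 14.5 kcal/mol above the minimum at the reactant end of the path; Si1-H2 measures 1.65 Å (bond order 0.54), S2-H2 measures 1.62 Å (0.44).

At 61% of that stretch the path is not yet at its end: the energy there lies 58.8 kcal/mol above the minimum at the product end of the path. The step as drawn comes with a reaction energy of -44.3 kcal/mol at B3LYP-D3(BJ)/def2-SVP in the gas phase, in electronic energy, between the minima at the two ends of the path.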